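`c1cc(C[N:3]2CCCC2)co1.N#C[CH2:4][Br:7]`

Take only what the drawing allows. N3 carries three carbon substituents: two belong to a saturated ring, and the third is a methylene arm that leads to a furan ring. C4 is a methylene carbon flanked by a cyano group and by Br7. The reaction as drawn is `c1cc(C[N:3]2CCCC2)co1.N#C[CH2:4][Br:7]>>N#C[CH2:4][N+:3]1(Cc2ccoc2)CCCC1.[Br-:7]`.

The step drawn here, read from left to right, is a Menshutkin reaction (an amine with an alkyl halide).

N3-C4 forms and C4-Br7 breaks. Neutral partners stand on the left; on the right stand a cation with the formal plus charge on N3 and a bromide anion. The furan ring and the cyano group appear unchanged on both sides.

What should one make of that from the structures alone? The forecaster reasoned that the two bond changes would be coupled at one transition state, with no discrete intermediate. It expected the cyano group to let C4-Br7 lengthen before N3-C4 had gained much strength, so that the breaking bond would lead. The forecaster pictured the transition state in the middle of the path. It thought that the cyano group and bromide as leaving group should keep the barrier beneath that of an unactivated alkyl bromide.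

Each of those claims now goes to the calculation. Before any number, the terms: barriers are counted from the complex of the two partners; the geometries were optimised in that medium too; unless something else is named they are given in electronic energy, in a conductor-like polarizable continuum model of acetonitrile, at B3LYP-D3(BJ)/ma-def2-SVP (with p functions on hydrogen). By bond order is meant the Wiberg bond order in the IAO basis, by charge the IAO charge.

How many stages lie between the two ends of the path? The blind forecast that the path would run in one stage holds: the path has a single stage.

Where on that path does the saddle point stand? The transition state lies at 37% of the stretch of the path in which the bonds change. The blind forecast that the transition state would be central does not hold: judged by how far the bond changes have come, the transition state is early.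

How high is that saddle point? The calculation gives a 7.2 kcal/mol barrier in electronic energy above the complex of the two partners at B3LYP-D3(BJ)/ma-def2-SVP (with p functions on hydrogen) in a conductor-like polarizable continuum model of acetonitrile. Beside it stands a 14.2 kcal/mol barrier in electronic energy above the complex of the two partners at ωB97M-V/def2-TZVP//B3LYP-D3(BJ)/ma-def2-SVP (with p functions on hydrogen) in a conductor-like polarizable continuum model of acetonitrile. As to the height of the climb, the blind forecast of 15.0 kcal/mol for the barrier in electronic energy above the complex of the two partners at B3LYP-D3(BJ)/ma-def2-SVP (with p functions on hydrogen) in a conductor-like polarizable continuum model of acetonitrile came out 7.8 kcal/mol too high.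

Look further on, at N3-C4 and C4-Br7: how long are they, and how strong? At 49% of the stretch of the path in which the bonds change the electronic energy at B3LYP-D3(BJ)/ma-def2-SVP (with p functions on hydrogen) in a conductor-like polarizable continuum model of acetonitrile is 6.1 kcal/mol above the complex of the two partners, with N3-C4 at 2.12 Å (bond order 0.42), C4-Br7 at 2.48 Å (0.40).

Do these two bonds change together or one after the other? The blind forecast that C4-Br7 would change before N3-C4 along the path has the numbers leaning in its favour: the bond orders put C4-Br7 ahead, though the lead is not wide enough on every measure for a firm call.

What is left of C4-Br7 near the far edge of the stretch, and how short is N3-C4? At 95% of the stretch of the path in which the bonds change the electronic energy at B3LYP-D3(BJ)/ma-def2-SVP (with p functions on hydrogen) in a conductor-like polarizable continuum model of acetonitrile is 16.8 kcal/mol below the complex of the two partners, with N3-C4 at 1.64 Å (bond order 0.85), C4-Br7 at 2.88 Å (0.06). The point at 95% of that stretch is not the path's end: its energy stands 11.1 kcal/mol above the minimum at the product end of the path. The step as a whole has a reaction energy in electronic energy between the minima at the two ends of the path at B3LYP-D3(BJ)/ma-def2-SVP (with p functions on hydrogen) in a conductor-like polarizable continuum model of acetonitrile that comes to -27.9 kcal/mol.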